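Can you walk me through `C/[CH:3]=[CH:4]/[CH:2]=[O:7].CCO[CH:9]=[C:1](C)C>>CCO[C@@H:9]1[O:7][CH:2]=[CH:4][C@@H:3](C)[C:1]1(C)C`: how do these two molecules join into one ring, and how high is the climb on the way?

Let us begin with what is drawn. C3 carries a methyl group and shares a double bond with C4. C4 is joined to C2, and C2 is double-bonded to O7. In the other molecule, C9 carries an ethoxy group and shares a double bond with C1, and C1 carries two methyl groups. C3-C1 forms and O7-C9 forms. C3-C4, C2-O7 and C1-C9 each drop to a single bond, and C4-C2 rises to a double bond. The drawn product holds a ring of six atoms, one of them oxygen.

The step drawn here, read from left to right, is a hetero-Diels-Alder reaction of a heterodiene with an alkene.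

Throughout, bond orders are Wiberg bond orders in the IAO basis.

Now to what a forecaster made of these structures. The forecaster reasoned that the ethoxy group would push electron density onto C1, and that C3 would be poor in electrons. It reasoned that the attraction between C1 and C3 would be the strongest, so C3-C1 should change first and O7-C9 should lag. The forecaster thought that the ethoxy group would support positive character on C9, and that the path would run in one stage. The forecaster judged that one advanced bond and one long bond would place the transition state in the middle of the path. The forecaster assumed that the methyl groups on C1 and C3 would add resistance to the barrier.

Now follow the reaction along its path. The setting, unless another is named: electronic energy, B3LYP-D3(BJ)/def2-SVP, the gas phase, with a barrier measured from the complex of the two partners.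

Where does the transition state lie? The transition state comes at 44% of the stretch of the path in which the bonds change. For the pair C3-C1 and O7-C9, once 44% of the stretch of the path in which the bonds change lies behind, the electronic energy at B3LYP-D3(BJ)/def2-SVP in the gas phase has come to 21.9 kcal/mol above the complex of the two partners; C3-C1 measures 2.06 Å (bond order 0.49), O7-C9 measures 2.21 Å (0.24).

The blind forecast that the transition state would be central does not hold: at the transition state the two forming bonds stand, on average, at 39% of their change in bond order; under 40% counts as early and over 60% as late, so it is early; the per cent of the stretch measures something else, the place on the way.

How high is that climb? The climb comes out as a 25.4 kcal/mol barrier at ωB97M-V/def2-TZVP//B3LYP-D3(BJ)/def2-SVP in the gas phase, in electronic energy, above the complex of the two partners, and beside it stands a 21.9 kcal/mol barrier at B3LYP-D3(BJ)/def2-SVP in the gas phase, in electronic energy, above the complex of the two partners.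

The blind forecast of 18.0 kcal/mol for the barrier in electronic energy above the complex of the two partners at B3LYP-D3(BJ)/def2-SVP in the gas phase turned out 3.9 kcal/mol too low.

Do C3-C1 and O7-C9 change together or one after the other? The blind forecast that C3-C1 would change before O7-C9 along the path holds: along the path O7-C9 lags behind C3-C1. C3-C1 is half changed at 44% of the stretch of the path in which the bonds change, and O7-C9 is half changed at 64% of that stretch.

On the shape of the path, the blind forecast that the path would run in one stage holds: along the path the bonds change in one stage.

Back to C3-C1 and O7-C9: once 77% of the stretch of the path in which the bonds change lies behind, the electronic energy at B3LYP-D3(BJ)/def2-SVP in the gas phase has come to 6.0 kcal/mol above the complex of the two partners; C3-C1 measures 1.63 Å (bond order 0.90), O7-C9 measures 1.88 Å (0.59).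

The point at 77% of that stretch is not the path's end: its energy stands 28.6 kcal/mol above the minimum at the product end of the path.

The calculation gives a reaction energy of -22.6 kcal/mol at B3LYP-D3(BJ)/def2-SVP in the gas phase, in electronic energy, between the minima at the two ends of the path.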